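Bonds to break in `COc1ccccc1[C@@H:5]1[CH2:1][C:7](=O)[N:6]1C>>COc1ccccc1[CH:5]=[CH2:1].C[N:6]=[C:7]=O`: C1-C7 and C5-N6. The step drawn here, read from left to right, is a [2+2] cycloreversion of a beta-lactam to an alkene and an isocyanate. On the left stands one molecule, a cyclic amide with a four-membered ring of three carbons and one nitrogen. C7 is the ring's carbonyl carbon and is bonded to N6, which carries a methyl group. C1 is a methylene carbon bonded to both C7 and C5. C5 bears one hydrogen and an aryl ring, and it is the stereocentre of the molecule, drawn with a defined configuration. That aryl ring has a methoxy group on the carbon next to the one attached to C5. On the right stand two molecules. One is ortho-methoxystyrene, the alkene, in which C1-C5 rises to a double bond: C1 is the methylene end of the vinyl group and C5 the carbon attached to the aryl ring, with its stereocentre gone. The other is methyl isocyanate, in which N6-C7 rises to a double bond. C7 there has two double bonds, one to N6 and one to its oxygen. Both levels are run on one set of geometries, from B3LYP-D3(BJ)/def2-SVP; the comparison is of electronic energies in the gas phase; by reaction energy is meant the difference between the separate, relaxed molecules of the two sides. This step's reaction energy is 11.5 kcal/mol at B3LYP/def2-SVP and 18.8 kcal/mol at B3LYP-D3(BJ)/def2-SVP: the reaction energy shifts by +7.3 kcal/mol. Within the class, over 46 counted steps, the shift has its median at +5.2 kcal/mol; +4.4 kcal/mol to +6.2 kcal/mol holds eight of ten; this step is among those counted and lies over that span. On a further step of the class, the class's rule gives its reaction energy at B3LYP-D3(BJ)/def2-SVP as the one at B3LYP/def2-SVP plus 5.2 kcal/mol, give or take 1.0 kcal/mol, as far as that span reaches from the median; that margin is on the change of level alone. Worked on this step, 11.5 kcal/mol plus 5.2 kcal/mol makes 16.7 kcal/mol, against 18.8 kcal/mol at B3LYP-D3(BJ)/def2-SVP, a gap of 2.1 kcal/mol, outside the margin.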